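Exam question: along what path does the step `CC[N+:1](=[CH2:6])[O-:5].c1cc([C:2]#[CH:3])co1>>CC[N:1]1[CH2:6][CH:3]=[C:2](c2ccoc2)[O:5]1` run, and how high is its barrier?

Start from the drawing. The left-hand molecule, `CC[N+:1](=[CH2:6])[O-:5]`, has its reacting atoms in a row: the methylene end C6 stands on N1 by a double bond, and O5 stands on N1 by a single bond. N1 also carries the ethyl group and the positive formal charge, and O5 carries the negative one. The second molecule, `c1cc([C:2]#[CH:3])co1`, has a triple bond between C2 and C3. C3 is the terminal carbon and bears one hydrogen, and C2 bears the furan ring, which stays as drawn on both sides.

The right-hand molecule, `CC[N:1]1[CH2:6][CH:3]=[C:2](c2ccoc2)[O:5]1`, shows what must change. C6-C3 forms and O5-C2 forms, so the two molecules are joined at both ends of the row. C6-N1 drops to a single bond. C3-C2 is drawn there as a double bond, with the hydrogen still on C3 and the furan ring still on C2. N1 and O5 have no formal charge on that side. The product holds a ring of five atoms. Going round it, one meets N1, C6, C3, C2 and O5.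

The step drawn here, read from left to right, is a 1,3-dipolar cycloaddition of a nitrone to an alkyne.

The drawing leaves open where the transition state lies and how high it stands. The setting, unless another is named: electronic energy, B3LYP-D3(BJ)/def2-SVP, the gas phase, with a barrier measured from the complex of the two partners. By bond order is meant the Wiberg bond order in the IAO basis.

Where does the transition state lie? 40% of the stretch of the path in which the bonds change lies before the transition state. The atoms to watch there are C6 and C3, and O5 and C2. 40% of the way along the stretch of the path in which the bonds change, the electronic energy at B3LYP-D3(BJ)/def2-SVP in the gas phase lies 15.0 kcal/mol above the complex of the two partners; C6-C3 measures 2.13 Å (bond order 0.38), O5-C2 measures 2.22 Å (0.27).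

How far have the two forming bonds come at that point? The two forming bonds have made 32% of their change in bond order at the transition state, on average: by that measure (under 40% early, over 60% late) it is early; where it lies on the way, in per cent of the stretch, is another measure.

How high does the path stand there? The calculation gives a barrier of 15.0 kcal/mol at B3LYP-D3(BJ)/def2-SVP in the gas phase, in electronic energy, above the complex of the two partners. Beside it stands a barrier of 18.1 kcal/mol at ωB97M-V/def2-TZVP//B3LYP-D3(BJ)/def2-SVP in the gas phase, in electronic energy, above the complex of the two partners. Along the path the bonds change in one stage.

Now C6-C3 and O5-C2 again, towards the product side. 98% of the way along the stretch of the path in which the bonds change, the electronic energy at B3LYP-D3(BJ)/def2-SVP in the gas phase lies 30.1 kcal/mol below the complex of the two partners; C6-C3 measures 1.54 Å (bond order 0.99), O5-C2 measures 1.49 Å (0.94). From the point at 98% of that stretch the energy has 11.7 kcal/mol yet to fall to the minimum at the product end of the path. In the calculation, the step has a reaction energy of -41.8 kcal/mol at B3LYP-D3(BJ)/def2-SVP in the gas phase, in electronic energy, between the minima at the two ends of the path.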